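One bond has to be made and two have to be broken in `CC(C)(C)[S@@:9](=[O:6])[S:8][CH2:1]c1cccnc1>>CC(C)(C)[S:9][OH:6].c1cncc([CH:1]=[S:8])c1`: H1-O6 forms, while H1-C1 and S8-S9 break. The reactant `CC(C)(C)[S@@:9](=[O:6])[S:8][CH2:1]c1cccnc1` holds a chain of atoms: S9 carries the tert-butyl group and O6, S8 is joined to S9, and C1 is joined to S8 and to a six-membered ring with one nitrogen in it. H1 is one of the two hydrogens on C1. On the right of the arrow, the former H1 is bonded to O6 in `CC(C)(C)[S:9][OH:6]`, which keeps S9 and the tert-butyl group, while C1 and S8 stand in `[S:8]=[CH:1]c1cccnc1`. C1-S8 rises to a double bond, and S9-O6 drops to a single bond. H1, C1, S8, S9 and O6 are the reacting atoms, and at the transition state they form a ring of five atoms.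

As drawn, from left to right, this step is a syn elimination of a thiosulfinate over five centres, giving a thiocarbonyl compound and a sulfenic acid.

Two conventions hold from here on. Unless the sentence names something else, read every energy as electronic energy at B3LYP-D3(BJ)/def2-SVP in the gas phase and every barrier as measured from the minimum at the reactant end of the path. The charges are IAO charges and the bond orders are of Wiberg's kind, in the IAO basis. Three distances carry the account, those of H1-O6, H1-C1 and S8-S9. Once 2% of the stretch of the path in which the bonds change lies behind, the electronic energy at B3LYP-D3(BJ)/def2-SVP in the gas phase has come to 3.7 kcal/mol above the minimum at the reactant end of the path; H1-O6 measures 1.91 Å (bond order 0.07), H1-C1 measures 1.11 Å (0.86), S8-S9 measures 2.33 Å (0.70).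

Where does the transition state lie? The transition state comes at 45% of the stretch of the path in which the bonds change. And how far have the three forming and breaking bonds come there? Early or late is judged here by the bond orders: on average the three forming and breaking bonds have come 52% of their way at the transition state (early under 40%, late over 60%), which makes it central; the place on the way, in per cent of the stretch, is a second measure.

How high does the saddle point stand? The calculation finds a barrier of 14.8 kcal/mol at B3LYP-D3(BJ)/def2-SVP in the gas phase, in electronic energy, above the minimum at the reactant end of the path. Beside it stands a barrier of 24.6 kcal/mol at ωB97M-V/def2-TZVP//B3LYP-D3(BJ)/def2-SVP in the gas phase, in electronic energy, above the minimum at the reactant end of the path.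

Now to H1-O6, H1-C1 and S8-S9 at the transition state. Once 45% of the stretch of the path in which the bonds change lies behind, the electronic energy at B3LYP-D3(BJ)/def2-SVP in the gas phase has come to 14.8 kcal/mol above the minimum at the reactant end of the path; H1-O6 measures 1.22 Å (bond order 0.45), H1-C1 measures 1.38 Å (0.42), S8-S9 measures 2.54 Å (0.46). The path goes on beyond the point at 45% of that stretch: the energy there is still 9.2 kcal/mol above the minimum at the product end of the path. The calculation gives a 5.6 kcal/mol reaction energy at B3LYP-D3(BJ)/def2-SVP in the gas phase, in electronic energy, between the minima at the two ends of the path.

Do H1-C1 and H1-O6, the two bonds to H1, change together or one after the other? Along the path H1-C1 and H1-O6 change together. How do these two stand at the transition state? H1-C1 and H1-O6 are about equally far along at the transition state. At which points of the stretch are they half changed? H1-C1 is half changed at 44% of the stretch of the path in which the bonds change, and H1-O6 is half changed at 45% of that stretch. And S8-S9, the third bond, at which point is it half changed? S8-S9 is half changed at 47% of that stretch. Oxidised sulfur needs a larger basis than def2-SVP. On the same geometries the more reliable ωB97M-V/def2-TZVP gives this step a reaction energy of +15.2 kcal/mol.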